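The forecaster thought first of a shift of one carbon across three atoms. The structures show what that means. The reactant `C[C:2]1=[C:3](C)C[CH2:9][C:1]1=O` is a five-membered ring in which the carbonyl carbon C1 is joined on one side to the methylene carbon C9 and on the other to C2, and C2 is doubly bonded to C3; both C2 and C3 bear a methyl group. In the product `C[C:2](=[C:1]=O)[C:3]1(C)C[CH2:9]1` the methylene carbon has changed its partner. C9-C1 breaks and C9-C3 forms. C1-C2 rises to a double bond, C2-C3 drops to a single bond, and C3 ends as the quaternary carbon of a three-membered ring, attached to a ketene unit whose central carbon is C1. The reacting atoms C1, C2, C3 and C9 form a ring of four atoms at the transition state.

The forecaster reasoned that trading the five-membered enone for a three-membered ring and a ketene should leave the product above the reactant in energy. It reasoned that the migrating methylene has no group that could stabilise it on its way, and that the methyl group on C3 would help only slightly. The carbonyl oxygen was thought to assist the departure from C1 without making the process cheap. The forecaster argued that shifts of this kind should be costly in themselves, and that the climb to the product would add to the cost. From the same climb the forecaster inferred that the transition state should look like the product. It expected the migrating carbon to be close to its new partner, and it expected the old bond to be the longer of the two.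

The geometry of the saddle point is the natural place to begin. For reference, the ring bond that has to open starts with a C9-C1 distance of 1.53 Å at the reactant end of the path, and the cyclopropane bond that replaces it ends with a C9-C3 distance of 1.51 Å at the product end of the path. Between these two limits, the optimised saddle point has a C9-C3 distance of 1.94 Å at the transition state. For this new bond, the forecast of 2.05 Å for C9-C3 came out 0.11 Å too long, which counts as a hit. The departing bond is found with a C9-C1 distance of 2.11 Å. The forecast of 2.30 Å for C9-C1 came out 0.19 Å too long.

Distances alone leave open how much bonding is present, and for that a further convention is needed: charges are IAO charges and bond orders are Wiberg bond orders in the IAO basis, at B3LYP-D3(BJ)/def2-SVP. On that measure the migrating carbon keeps a C9-C1 bond order of 0.37 at the transition state and has a C9-C3 bond order of 0.47. The two bonds of the framework that change only in order show a C1-C2 bond order of 1.48 and a C2-C3 bond order of 1.16. Expressed as progress, the two forming and breaking bonds have made 55% of their change in bond order on average. The four changes go with a synchronicity of 0.89 at the transition state, and the path runs in one stage. As to the place of the saddle point along the path, the blind forecast that the transition state would be late does not hold: this is a central transition state.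

The charges on the atoms that exchange the bond can be followed between the two points. The calculation assigns C9 with a charge of -0.30 e at the reactant end of the path and C9 with a charge of -0.35 e at the transition state. The receiving carbon appears as C3 with a charge of 0.05 e at the reactant end of the path and as C3 with a charge of 0.16 e at the transition state.

There remain the energies, and their convention comes with them: what follows is electronic energy at ωB97M-V/def2-TZVP on geometries from B3LYP-D3(BJ)/def2-SVP in the gas phase wherever nothing else is named, with each barrier counted from the minimum at the reactant end of the path. Between the enone and the cyclopropyl ketene the computation yields a reaction energy of 37.9 kcal/mol in electronic energy between the minima at the two ends of the path at ωB97M-V/def2-TZVP//B3LYP-D3(BJ)/def2-SVP in the gas phase. The passage over the four-atom saddle point costs an 84.7 kcal/mol barrier in electronic energy above the minimum at the reactant end of the path at ωB97M-V/def2-TZVP//B3LYP-D3(BJ)/def2-SVP in the gas phase. On this last item, the blind forecast of 55.0 kcal/mol for the barrier in electronic energy above the minimum at the reactant end of the path at ωB97M-V/def2-TZVP//B3LYP-D3(BJ)/def2-SVP in the gas phase came out 29.7 kcal/mol too low.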